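Start with the bonds that form and break, and with the step itself: `[Pd:2]<-1(<-[CH:1](C(=O)OC)=[CH2:3]1)([c:6]1c(N2C(=O)c3nccnc3C2=O)c(cc(c1)Cl)Cl)([Br:5])<-[P:4](C(C)C)(C(C)C)C(C)C>>[Pd:2]<-1([Br:5])(<-[P:4](C(C)C)(C(C)C)C(C)C)[C@@H:1]([CH2:3][c:6]12cc(Cl)cc(c2N1C(c2c(C1=O)nccn2)=O)Cl)C(=O)OC`. As drawn, C6-C3 forms, Pd2-C3 breaks, Pd2-C6 loosens and C1-C3 drops from a double to a single bond. What happens here is the shift of an aryl carbon from palladium to a bound alkene. The migrating group is a benzene ring attached to palladium through C6. The ring carbon next to C6 carries the nitrogen of an imide, and that imide is fused to a pyrazine ring. Chlorine substituents sit further round the benzene ring. Coordinates and energies were obtained with OrbMol v2, which is a neural network potential. The alkene is methyl acrylate: C1 carries the methyl ester, C3 is the terminal methylene, and both carbons are held side-on by Pd2. In the starting complex Pd2 holds triisopropylphosphine and bromide. The phosphine reaches the metal through P4, with its isopropyl groups on phosphorus, and the bromide is Br5. In the end structure C1 is attached to Pd2 by an ordinary bond, giving a palladium alkyl with a stereocentre at C1, and C3 is joined to the aryl carbon. This is a single step of the cycle, from a complex treated as formed. Some things stay open in the drawing. Which ligand sits across the metal from which, and were other arrangements computed? At the start C6 stands across Pd2 from Br5, at the end C1 from P4; forms with the ligands rearranged were not examined. How does the alkene sit at the start, and does the barrier contain a turn of it? The alkene starts near the plane of the other ligands, so no turn from an upright form is in the barrier. What becomes of the contact between C6 and the metal? C6 stays on Pd2 at the end in a looser hold, drawn as an arrow. Now the geometry, starting with the bond being made. At the top C6-C3 comes to 1.96 Å; it is 2.75 Å at the outset and 1.52 Å at the finish. The alkene carbons come next. At the top C1-C3 measures 1.43 Å; it is 1.35 Å at the outset and 1.52 Å at the finish. On to the metal and the atoms around it. At the outset Pd2-C6 is 2.02 Å, at the top 2.11 Å. At the outset Pd2-C3 is 2.44 Å, at the top 2.28 Å, at the finish 2.69 Å. At the top Pd2-C1 is 2.11 Å, at the finish 2.05 Å. The angle C6-Pd2-C1 moves from 105° at the outset to 87° at the top. The spectator ligands take their turn. Pd2-P4 is 2.30 Å at the outset, 2.38 Å at the top and 2.42 Å at the finish. Pd2-Br5 moves from 2.51 Å at the outset to 2.47 Å at the top and to 2.44 Å at the finish. OrbMol v2 was fitted to ωB97M-V/def2-TZVPD; a small network taught at that level on like steps corrected its electronic energies. Now the energies. Energies are gas-phase electronic energy, counted from the starting minimum. The step passes through a saddle point 13.8 kcal/mol above the start. The barrier belongs to one starting conformer. The second minimum sits 4.6 kcal/mol below the first. The profile also carries a return barrier of 18.4 kcal/mol.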